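Which bonds change in the step `CCC[C:6](=[C:2]=[O:4])[C:9](C)=[O:8].C1C[C:7](=[O:1])C1>>CCC[C:6]1=[C:9](C)[O:8][C:7]2(CCC2)[O:1][C:2]1=[O:4]`, and what barrier does it have? On the ketene partner, `CCC[C:6](=[C:2]=[O:4])[C:9](C)=[O:8]`, C6 carries a propyl group, the ketene carbon C2 and the acetyl carbon C9. C2 bears O4 by a double bond, and C9 bears a methyl group and O8, also by a double bond. In `C1C[C:7](=[O:1])C1`, the carbonyl carbon C7 stands in a four-membered ring between two ring methylene groups and carries O1 by a double bond. As drawn, from left to right, this step is a [4+2] cycloaddition of an alpha-oxoketene with a carbonyl compound to a 1,3-dioxin-4-one. The reacting atoms form two units: the four-atom chain O8, C9, C6, C2 of the ketene partner and the two-atom carbonyl C7, O1 of the ketone. Two bonds form: O8-C7 joins the acetyl oxygen to the ring carbonyl carbon, and C2-O1 joins the ketene carbon to the ring carbonyl oxygen. Along the chain, O8-C9 drops to a single bond, C9-C6 rises to a double bond and C6-C2 drops to a single bond. In the ketone, C7-O1 drops to a single bond. No hydrogen atom changes place, and the propyl and methyl groups stand on C6 and C9 on both sides of the arrow. The product, `CCC[C:6]1=[C:9](C)[O:8][C:7]2(CCC2)[O:1][C:2]1=[O:4]`, holds a new six-membered ring of O8, C7, O1, C2, C6 and C9. C7 is now a spiro centre: it bears O8, O1 and the two methylene groups of the four-membered ring. C2 now bears O1, C6 and O4, drawn doubly bonded. On geometries from B3LYP-D3(BJ)/def2-SVP throughout: electronic energies in the gas phase, with barriers from the separated molecules. This step's barrier is 2.2 kcal/mol at B3LYP-D3(BJ)/def2-SVP and 6.3 kcal/mol at ωB97M-V/def2-TZVP: it moves by +4.1 kcal/mol. Of its class 43 steps are computed alike: for them that move has a median of +4.6 kcal/mol, and eight of ten lie between +3.7 kcal/mol and +5.6 kcal/mol: this step lies inside that span. In eight of ten or more of these steps the class's median, added to the barrier at B3LYP-D3(BJ)/def2-SVP, gave the barrier at ωB97M-V/def2-TZVP to within 1.0 kcal/mol: on a next step of the class computed alike allow for that much. On this step itself 2.2 kcal/mol with the median added gives 6.8 kcal/mol, 0.5 kcal/mol from the 6.3 kcal/mol at ωB97M-V/def2-TZVP: within that allowance.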